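A: The step as drawn: `c1cc(-c2c(sc3c2[c:7]([Cl:2])ncn3)C#N)ccc1Cl.n1ccc[n-:5]1>>c12[c:7](ncnc2sc(c1-c1ccc(Cl)cc1)C#N)-[n:5]1nccc1.[Cl-:2]`. The forecaster thought that C7 would be strongly electrophilic. It reasoned that a ring nitrogen next to C7 and a second one in conjugation would make it so. The forecaster assumed that the cyano group would withdraw further charge.

B: How do we class the step?

A: The drawing shows an attack of an anion at a halogen-bearing aromatic carbon.

B: What can be read off the drawing?

A: The substrate has a five-membered sulfur ring fused to a six-membered ring with two nitrogens. Cl2 sits on C7, and the pyrazolide carries its formal negative charge on N5. C7-N5 forms and C7-Cl2 breaks.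

B: What was the reasoning on the barrier?

A: The forecaster reasoned that the anion would bind tightly to the substrate. It expected part of that binding to be paid back at the saddle point. Pyrazolide should be a fairly delocalised, weak nucleophile, and that should keep the barrier from vanishing. The forecaster expected a small extra cost from the chlorophenyl ring close to C7.

B: And the two bonds?

A: The forecaster pictured a transition state with C7-N5 partly formed and C7-Cl2 partly broken. It expected C7-Cl2 to be stretched. It expected C7-N5 to be long compared with its final value.

B: Now the calculation. What stands behind its numbers?

A: Both geometries and energies rest on OrbMol v2, a neural network potential. Counting starts at the two partners' complex, in gas-phase electronic energy, except where stated.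

B: How high does the barrier lie?

A: The computation finds a 4.0 kcal/mol barrier. The blind guess of 7.0 kcal/mol for the barrier turned out 3.0 kcal/mol too high. The path was traced from one starting conformer.

B: And the energy of the whole step?

A: This step has a reaction energy of -34.1 kcal/mol, between the two end minima, with the products still together as one complex.

B: What about the forming bond?

A: GFN2-xTB yielded both the charges and the Wiberg bond orders. The product has a C7-N5 distance of 1.41 Å at the path's end. At the saddle point the structure shows a bond order of 0.30 for C7-N5 at the saddle point and a C7-N5 distance of 2.17 Å at the transition state. The guess of 1.88 Å for C7-N5 ended up 0.29 Å too short.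

B: And the bond to chlorine?

A: The reactant has C7-Cl2 at 1.73 Å at the start of the path. The optimised saddle point carries a bond order of 0.94 for C7-Cl2 in the transition state and a C7-Cl2 distance of 1.76 Å at the transition state. The forecast of 1.98 Å for C7-Cl2 ended up 0.22 Å too long. The potential imitates ωB97M-V/def2-TZVPD. One shift fitted to DFT on similar steps lowered the energy of the saddle point by three tenths of a kcal/mol.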